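`[CH:7]#[N+:2][CH2-:4].C/[CH:3]=[CH:8]/C1OCCO1`

Two bonds have to be made on this board, C7-C8 and C4-C3, and the drawing marks none to break outright: `[CH:7]#[N+:2][CH2-:4].C/[CH:3]=[CH:8]/C1OCCO1>>C[C@@H:3]1[CH2:4][N:2]=[CH:7][C@H:8]1C1OCCO1`. As drawn, from left to right, this step is a 1,3-dipolar cycloaddition of a nitrile ylide to an alkene. Let us read the left side slowly, atom by atom. In the nitrile ylide, N2 stands in the middle of a chain of three heavy atoms and carries the formal positive charge. C7 is joined to N2 by a triple bond and bears one hydrogen. C4 is the methylene end and carries the formal negative charge. In the alkene, C3 and C8 share the double bond. C3 bears the methyl group, and C8 bears the five-membered ring with its two oxygens.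

Now the right side. C7 is bonded to C8, C4 is bonded to C3, C7-N2 drops to a double bond, and C8-C3 drops to a single bond. The product as drawn holds one new five-membered ring, and no formal charge remains in it. The members of that new ring are C3, C4, N2, C7 and C8. The ring with the two oxygens is drawn alike on both sides, and we leave it alone from here on.

We need a way to score the bonds on this board, and here bond orders are Wiberg bond orders in the IAO basis and charges are IAO charges. We also need a scale for the heights, and energies are given in electronic energy at B3LYP-D3(BJ)/def2-SVP in the gas phase and a barrier is counted from the complex of the two partners, unless something else is named. In the calculation, the path runs in one stage.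

We put our eyes on two pairs of atoms, C7 with C8 and C4 with C3. 1% of the way along the stretch of the path in which the bonds change, the electronic energy at B3LYP-D3(BJ)/def2-SVP in the gas phase lies 6.3 kcal/mol above the complex of the two partners; C7-C8 measures 2.74 Å (bond order 0.06), C4-C3 measures 2.87 Å (0.05).

Where does the transition state lie? The transition state comes at 34% of the stretch of the path in which the bonds change.

How high is the climb to it? The calculation gives a barrier of 10.4 kcal/mol in electronic energy above the complex of the two partners at B3LYP-D3(BJ)/def2-SVP in the gas phase. Beside it we write a barrier of 11.9 kcal/mol in electronic energy above the complex of the two partners at ωB97M-V/def2-TZVP//B3LYP-D3(BJ)/def2-SVP in the gas phase.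

How far have the two forming bonds come at the transition state? Early or late is judged here by the bond orders: on average the two forming bonds have come 23% of their way at the transition state (early under 40%, late over 60%), which makes it early; the place on the way, in per cent of the stretch, is a second measure.

Let us go back to the same two pairs of atoms and write down where they stand at that saddle point, C7 with C8 and C4 with C3. 34% of the way along the stretch of the path in which the bonds change, the electronic energy at B3LYP-D3(BJ)/def2-SVP in the gas phase lies 10.4 kcal/mol above the complex of the two partners; C7-C8 measures 2.39 Å (bond order 0.23), C4-C3 measures 2.52 Å (0.23).

From the point at 34% of that stretch the energy has 75.9 kcal/mol yet to fall to the minimum at the product end of the path. For the path as a whole, the calculation arrives at a -65.5 kcal/mol reaction energy in electronic energy between the minima at the two ends of the path at B3LYP-D3(BJ)/def2-SVP in the gas phase. This step's reaction energy is better taken from ωB97M-V/def2-TZVP, which on the same geometries gives -73.0 kcal/mol.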